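How high is the barrier when this alcohol takes up the isobutyryl group, and what does the transition state look like?

Let us begin with the drawn structures, since everything else comes from them: `c1c(=O)[nH]c(n(C[C@@H]2C([C@@](C[OH:2])(C)CC2)(C)C)c1)=O.[C:8](=O)(C(C)C)[n+:4]1ccc(cc1)N1CCCC1.O=[C:5]([O-:3])C>>O=c1ccn(C[C@H]2CC[C@](C2(C)C)(C[O:2][C:8](=O)C(C)C)C)c(=O)[nH]1.[OH:3][C:5](=O)C.c1c(N2CCCC2)cc[n:4]c1`

Take the left side one species at a time. The substrate has a five-membered carbon ring, and a methylene group on that ring carries the hydroxyl group, with O2 bonded to H2. Another methylene group joins the ring to the nitrogen of a six-membered ring with two carbonyl groups. In the isobutyryl pyrrolidinopyridinium, the carbonyl carbon C8 is bonded to the ring nitrogen N4, which bears the positive charge. A pyrrolidine ring sits on the ring carbon opposite N4. The acetate bears its negative charge on O3.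

Now the right side. O2 is bonded to C8 in an ester, the former H2 sits on O3 in acetic acid, and N4 is a neutral pyridine nitrogen. So O2-C8 and H2-O3 form, while C8-N4 and O2-H2 break.

In kind, the step is an acyl transfer from an acyl pyridinium ion to an alcohol, with a carboxylate taking the proton.

Before any number, let us follow someone who had only the drawings. The forecaster had the structures, the changing bonds, the method and the questions, but no number. The forecaster expected the reactants to sit as a tightly bound ion pair, and it reasoned that charge attraction would stabilise them. The forecaster reasoned that the pyrrolidino group would donate strongly into the ring, which would lower the electrophilicity of C8. The forecaster also reasoned that acetate would pull the proton readily. The forecaster concluded that these effects would fix the height of the barrier.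

The forecaster expected the proton to lie close to O3 in the transition state, because an alkoxide-like oxygen would be needed for the attack and acetate should be strongly basic. The forecaster expected O2-C8 to be substantially developed but long, since C8 should only be beginning to pyramidalise and its bond to N4 should be only partly broken.

Now we can open the calculation.

Both geometries and energies rest on a neural network potential, OrbMol v2. The potential imitates ωB97M-V/def2-TZVPD. A small network trained on like steps at the potential's target DFT level corrected each electronic energy. The scale is gas-phase electronic energy, from the reactant-side minimum; at the reactant end the molecules form one complex.

Your question about height comes up here. The climb comes out as a barrier of 4.8 kcal/mol. The blind forecast of 11.5 kcal/mol for the barrier lies 6.7 kcal/mol over the calculated value. The step as drawn carries an energy of reaction of -20.6 kcal/mol from one end of the path to the other, where the products remain together as one complex. The start is one located arrangement of the partners, in one conformer, which need not be the lowest.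

Next, look at the bonds that break. The reactant has C8-N4 measuring 1.48 Å at the path's start and O2-H2 measuring 1.00 Å in the path's first minimum. The saddle point has C8-N4 measuring 1.53 Å in the transition structure and O2-H2 measuring 1.13 Å in the transition state. The bond orders are of Wiberg's kind, by GFN2-xTB. In that same structure we find a bond order of 0.82 for C8-N4 in the transition structure and a bond order of 0.50 for O2-H2. On the acetate, the saddle point shows a bond order of 1.37 for C5-O3.

That leaves the bonds that form. For the ester link, the saddle point carries a bond order of 0.32 for O2-C8. The ester in the product has O2-C8 measuring 1.37 Å at the path's end, and the saddle point has O2-C8 at 1.96 Å at the transition state. The guess of 1.70 Å for O2-C8 is 0.26 Å shorter than the calculated value.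

Finally, we come to the proton on acetate. The saddle point carries a bond order of 0.33 for H2-O3. The acetic acid in the product has H2-O3 of length 0.98 Å at the path's end, and the saddle point has an H2-O3 separation of 1.29 Å in the transition structure. The guess of 1.12 Å for H2-O3 is 0.17 Å shorter than the calculated value. Zero-point energy is missing from the electronic energies, while a hydrogen moves in this step. At the end of this path the pyridine has left the carbon; a shallow tetrahedral adduct on the way is not ruled out at the reference level.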